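`CC[C:9]1=[CH:5][CH:2]=[CH:6]C1.[CH2:4]=[CH2:8]`

I start with the ring in which the bonds change. Six atoms make it up: C9, C5, C2 and C6 from the diene `CCC1=CC=CC1`, C4 and C8 from the alkene `C=C`. I write the reaction out with its labels: `CC[C:9]1=[CH:5][CH:2]=[CH:6]C1.[CH2:4]=[CH2:8]>>CC[C@:9]12C[C@H:6]([CH:2]=[CH:5]1)[CH2:8][CH2:4]2`.

I go round the ring bond by bond. C9-C4 forms. C6-C8 forms. C9-C5 drops to a single bond. C2-C6 drops to a single bond. C5-C2 rises to a double bond. C4-C8 drops to a single bond. C9 carries the ethyl group, C6 carries a hydrogen. The product is `CC[C@:9]12[CH:5]=[CH:2][C@H:6]([CH2:8][CH2:4]1)C2`, a bicycle with C9 and C6 as bridgeheads.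

That settles what happens. Now the open points. How high is the saddle point? And which number do I mean when I say "the barrier"? One saddle point can be quoted in several kinds of energy, so I fix a convention. For everything below, the level is ωB97M-V/def2-TZVP//B3LYP-D3(BJ)/def2-SVP in the gas phase and the energies are given in electronic energy, unless something else is named; a barrier is counted from the separated molecules.

I begin with the bare value. The calculation finds an 18.5 kcal/mol barrier in electronic energy above the separated molecules at ωB97M-V/def2-TZVP//B3LYP-D3(BJ)/def2-SVP in the gas phase.

Next I put the zero-point energy in. With that correction, going from electronic energy to electronic energy with zero-point energy at B3LYP-D3(BJ)/def2-SVP in the gas phase raises the barrier, counted from the separated molecules, by 2.4 kcal/mol. The saddle point then stands at a 20.9 kcal/mol barrier in electronic energy with zero-point energy above the separated molecules at ωB97M-V/def2-TZVP//B3LYP-D3(BJ)/def2-SVP in the gas phase.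

Then comes the thermal step. Computed, the step has a 19.7 kcal/mol barrier in enthalpy above the separated molecules at ωB97M-V/def2-TZVP//B3LYP-D3(BJ)/def2-SVP in the gas phase. The enthalpy of activation is the difference in enthalpy between the transition state and the starting molecules.

Now the free energy, and I commit to the harmonic treatment for the moment. Here going from electronic energy to free energy (harmonic, 1 atm) at B3LYP-D3(BJ)/def2-SVP in the gas phase raises the barrier, counted from the separated molecules, by 13.9 kcal/mol. The optimised structures and their frequencies lead to a 32.4 kcal/mol barrier in free energy (harmonic, 1 atm) above the separated molecules at ωB97M-V/def2-TZVP//B3LYP-D3(BJ)/def2-SVP in the gas phase.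

What does the standard state do to this? I switch it and keep all else. The same saddle point now has a 30.5 kcal/mol barrier in free energy (harmonic, 1 M) above the separated molecules at ωB97M-V/def2-TZVP//B3LYP-D3(BJ)/def2-SVP in the gas phase.

One choice is left, the handling of the low modes. With that treatment and the same standard state I get a 30.6 kcal/mol barrier in free energy (low modes after Grimme, 1 M) above the separated molecules at ωB97M-V/def2-TZVP//B3LYP-D3(BJ)/def2-SVP in the gas phase. Back at the gas standard state, the step shows a 32.5 kcal/mol barrier in free energy (low modes after Grimme, 1 atm) above the separated molecules at ωB97M-V/def2-TZVP//B3LYP-D3(BJ)/def2-SVP in the gas phase.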